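The forecaster thought of a swap on seeing `COC(N)C(C)O` next to `COC(C)C(N)O`. Reading the labelled reaction `C[O:9][CH:4](N)[CH:6](C)[OH:5]>>C[O:9][CH:6](C)[CH:4](N)[OH:5]`: O9 is the methoxy oxygen and starts on C4, the carbon that also carries the amino group. O5 is the hydroxyl oxygen and starts on C6, the carbon with the methyl group. In the product the two oxygens have changed places. C4-O9 breaks and C6-O5 breaks. C4-O5 forms and C6-O9 forms. The two carbons stay bonded to each other on both sides of the arrow, and the reacting atoms C4, C6, O5 and O9 make a ring of four atoms at the transition state.

Notes on the forecast, before any number. The forecaster pictured both oxygens migrating across the carbon-carbon bond in a single event. It reasoned that nothing helps this step along, neither an ionization nor a proton transfer nor a ring opening. The forecaster argued that the four-centre arrangement would force both oxygens to bridge the two carbons with poor overlap, so the barrier should be very high. On thermochemistry, the forecaster judged that an amino group beside a methoxy group and an amino group beside a hydroxyl group would be stabilized about equally. From that near balance it expected a central transition state. For O9 the forecaster assumed a symmetric-looking shift, so the bond it leaves and the bond it makes should be stretched to equal lengths at the saddle point.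

Now the calculation, geometry first. O9 is the atom to follow, and it has one bond on each side. On the side where it arrives, the optimised saddle point has a C6-O9 distance of 1.97 Å at the transition state, on the way to a C6-O9 distance of 1.41 Å at the product end of the path. For this forming bond, the blind forecast of 1.95 Å for C6-O9 at the transition state is 0.02 Å shorter than the calculated value and counts as a hit. On the side it leaves, the starting point is a C4-O9 distance of 1.42 Å at the reactant end of the path, and the saddle point shows a C4-O9 distance of 2.19 Å at the transition state. The forecast of 1.95 Å for C4-O9 is 0.24 Å shorter than the calculated value. Side by side, C4-O9 at the transition state, 2.19 Å, is longer than C6-O9, 1.97 Å. The hydroxyl oxygen has its own pair of distances in the same structure: a C4-O5 distance of 2.05 Å at the transition state and a C6-O5 distance of 1.88 Å.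

Next question: how far has each bond come? A convention to fix here: the charges are IAO charges and the bond orders are of Wiberg's kind, in the IAO basis. For the methoxy oxygen, C4-O9 stands at 83% of its change in bond order at the transition state, and C6-O9 stands at 35% of its change in bond order. For the hydroxyl oxygen, C6-O5 stands at 57% of its change in bond order, and C4-O5 stands at 27% of its change in bond order. Over the whole ring, on average the four forming and breaking bonds stand at 51% of their change in bond order. Where the saddle point lies on the path: the blind forecast that the transition state would be central holds: the transition state is central. Two further entries for later use: the calculation assigns a synchronicity of 0.74 at the transition state, and along the path the bonds change in one stage.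

The oxygen charges go in as pairs. O9 goes from O9 with a charge of -0.40 e at the reactant end of the path to O9 with a charge of -0.59 e at the transition state. O5 goes from O5 with a charge of -0.55 e at the reactant end of the path to O5 with a charge of -0.68 e at the transition state.

Energies come at the end of these notes, and they need a convention too: unless something else is named, an energy here is an electronic energy at B3LYP-D3(BJ)/def2-SVP in the gas phase, and a barrier is counted from the minimum at the reactant end of the path. Between the two isomers the computed path has a reaction energy of 2.5 kcal/mol in electronic energy between the minima at the two ends of the path at B3LYP-D3(BJ)/def2-SVP in the gas phase. The climb to the four-membered saddle point comes out as a 77.3 kcal/mol barrier in electronic energy above the minimum at the reactant end of the path at B3LYP-D3(BJ)/def2-SVP in the gas phase. On that height, the blind forecast of 50.0 kcal/mol for the barrier in electronic energy above the minimum at the reactant end of the path at B3LYP-D3(BJ)/def2-SVP in the gas phase lies 27.3 kcal/mol under the calculated value.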